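In the step `C/[N:2]=[N+:6](\C)[N-:7]C1CCC1.C[C:5]#[CH:8]>>C[N:2]1[N:6](C)[N:7](C2CCC2)[CH:8]=[C:5]1C`, methyl groups sit on N2 and on N6, and a four-membered carbon ring sits on N7. The drawing places a formal positive charge on N6 and a formal negative charge on N7, with N2 joined to N6 by a double bond. On the alkyne, C5 carries a methyl group and C8 carries a hydrogen atom. The step drawn here, read from left to right, is a 1,3-dipolar cycloaddition of an azimine to an alkyne. Two bonds form in this step, N2-C5 and N7-C8. One joins the methyl-bearing nitrogen N2 to the methyl-bearing carbon C5; the other joins the ring-bearing nitrogen N7 to the hydrogen-bearing carbon C8. In the product, N2, N6, N7, C8 and C5 make up a ring of five atoms. N2-N6 drops to a single bond, and C5-C8, a triple bond in the alkyne, is drawn as a double bond on the product side.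

The saddle point of this step and the minima on both sides were optimised at B3LYP-D3(BJ)/def2-SVP in gas phase, and each other level named below is a single point on those geometries. How high is the barrier at the geometry's own level, and what does the reaction energy come to? How far do those numbers differ when the same structures are taken to other levels?

The level is B3LYP-D3(BJ)/def2-SVP in the gas phase, the energies are given in electronic energy and a barrier is counted from the separated molecules, unless something else is named. For the climb to the saddle point, the calculation finds a barrier of 22.3 kcal/mol above the separated molecules, in electronic energy at B3LYP-D3(BJ)/def2-SVP in the gas phase. For the step as a whole there is a reaction energy that comes to -53.3 kcal/mol between the separate, relaxed molecules of the two sides, in electronic energy at B3LYP-D3(BJ)/def2-SVP in the gas phase.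

The next level differs from the geometry's own in its basis set alone. This single point yields a barrier of 21.3 kcal/mol above the separated molecules, in electronic energy at B3LYP-D3(BJ)/6-31G(d)//B3LYP-D3(BJ)/def2-SVP in the gas phase. Between the two ends of the step it yields a reaction energy that comes to -53.1 kcal/mol between the separate, relaxed molecules of the two sides, in electronic energy at B3LYP-D3(BJ)/6-31G(d)//B3LYP-D3(BJ)/def2-SVP in the gas phase.

Then comes a level that keeps the basis set of the geometry's own level and uses another functional. The same saddle point now carries a barrier of 25.4 kcal/mol above the separated molecules, in electronic energy at ωB97X-D/def2-SVP//B3LYP-D3(BJ)/def2-SVP in the gas phase. The two sides of the step stand at a reaction energy that comes to -60.0 kcal/mol between the separate, relaxed molecules of the two sides, in electronic energy at ωB97X-D/def2-SVP//B3LYP-D3(BJ)/def2-SVP in the gas phase. With B3LYP-D3(BJ)/def2-SVP as the reference, ωB97X-D/def2-SVP//B3LYP-D3(BJ)/def2-SVP gives a barrier, counted from the separated molecules, that is 3.1 kcal/mol higher, in electronic energy in the gas phase.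

The remaining level differs from the geometry's own in functional and basis set alike. Its single point comes out at a barrier of 26.9 kcal/mol above the separated molecules, in electronic energy at ωB97M-V/def2-TZVP//B3LYP-D3(BJ)/def2-SVP in the gas phase. For the whole step this level has a reaction energy that comes to -53.6 kcal/mol between the separate, relaxed molecules of the two sides, in electronic energy at ωB97M-V/def2-TZVP//B3LYP-D3(BJ)/def2-SVP in the gas phase. With B3LYP-D3(BJ)/def2-SVP as the reference, ωB97M-V/def2-TZVP//B3LYP-D3(BJ)/def2-SVP gives a barrier, counted from the separated molecules, that is 4.6 kcal/mol higher, in electronic energy in the gas phase.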